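Let's begin at the reactant end of the path, with the molecule on the left of this reaction, where every bond still stands as drawn: `CC(C)Cc1cc[n:6][c:3]([N:2]=[N+:8]=[N-:4])c1>>CC(C)Cc1cc[n:6]2[c:3](c1)[n:2][n:8][n:4]2`. As drawn, from left to right, this step is an azide-tetrazole ring closure.

Take a moment with the left side. What do you see? You have a six-membered ring that holds one nitrogen, N6. Beside it in the ring sits the carbon C3, and C3 carries a chain of three nitrogens. N2 is the one bonded to the carbon, N8 stands in the middle with the formal positive charge, and N4 stands at the end of the chain with the formal negative charge. On the ring carbon opposite N6 you find an isobutyl group. None of its bonds is on the list of those that change, so you can leave it aside for the rest of this walk.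

Now the right side. What is new there? N4 is bonded to N6, and the atoms N6, C3, N2, N8 and N4 make up a closed ring. Count the atoms in the drawing on the right: a five-membered ring shares an edge with the six-membered ring. So one bond forms, N6-N4, and no bond breaks. Bond orders are Wiberg bond orders in the IAO basis. On that measure further bonds change: C3-N2 goes up in order and N8-N4 goes down, although in Kekulé form the drawing keeps N8-N4 double on both sides and has N2-N8 and C3-N6 drop to single bonds.

That leaves you with some open questions. Where on the path does the transition state lie? How high is it? In how many stages do the bonds change? And where does N6-N4 stand at each stop along the way?

We need one convention for the walk. What follows is electronic energy at B3LYP-D3(BJ)/def2-SVP in the gas phase wherever nothing else is named, with each barrier counted from the minimum at the reactant end of the path.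

Keep your eye on the gap between N6 and N4. In the calculation, at 26% of the stretch of the path in which the bonds change the electronic energy at B3LYP-D3(BJ)/def2-SVP in the gas phase is 18.7 kcal/mol above the minimum at the reactant end of the path, with N6-N4 at 2.20 Å (bond order 0.24).

Now go on to the top of the climb. Where does it lie? The transition state comes at 47% of the stretch of the path in which the bonds change. How do you class that position? Judged by how far the bond changes have come, the transition state is early. And how high is the top? The climb comes out as a barrier of 20.3 kcal/mol in electronic energy above the minimum at the reactant end of the path at B3LYP-D3(BJ)/def2-SVP in the gas phase, beside a barrier of 19.8 kcal/mol in electronic energy above the minimum at the reactant end of the path at ωB97M-V/def2-TZVP//B3LYP-D3(BJ)/def2-SVP in the gas phase.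

What about the stages? Along the path the bonds change in one stage.

Past the top, stay with the new bond. Where along the stretch does it reach the midpoint of its change? N6-N4 is half changed at 60% of the stretch of the path in which the bonds change.

Look at the gap between N6 and N4 once again, at one last stop: at 74% of the stretch of the path in which the bonds change the electronic energy at B3LYP-D3(BJ)/def2-SVP in the gas phase is 16.1 kcal/mol above the minimum at the reactant end of the path, with N6-N4 at 1.70 Å (bond order 0.79).

The point at 74% of that stretch is not the path's end: its energy stands 15.1 kcal/mol above the minimum at the product end of the path. The calculation gives a reaction energy of 1.0 kcal/mol in electronic energy between the minima at the two ends of the path at B3LYP-D3(BJ)/def2-SVP in the gas phase. With the geometries unchanged, a better level, ωB97M-V/def2-TZVP, gives this step a reaction energy of -4.7 kcal/mol. In electronic energy the step is therefore downhill, not uphill.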